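The bonds that change carry their labels in `C[CH:7]=[CH2:4].N=[C:5]=[NH:2]>>[H]/N=[C:5]1/[NH:2][CH:7](C)[CH2:4]1`: C4-C5 and C7-N2 form, while C7-C4 and N2-C5 each drop to a single bond. The steps classed with this one are steps that start from two molecules, taken from a public data set and computed anew; they share one pattern of bonds with it: a carbon-carbon bond forms, a carbon-nitrogen bond forms, a carbon-carbon double bond becomes a single bond and a carbon-nitrogen double bond becomes a single bond. The class takes in which changing bonds share an atom and leaves out all else in a structure; in size the members go up to 10 non-hydrogen atoms. One partner is propene: its double bond joins C7, which bears a methyl group and one hydrogen, to C4, a terminal methylene carbon with two hydrogens. The other partner is the parent carbodiimide, a chain of three heavy atoms with C5 at its centre, doubly bonded to a nitrogen on each side. One of these nitrogens is N2, the other stands unlabelled, each carries one hydrogen, and C5 itself bears no hydrogen. Each partner offers two adjacent atoms to the new skeleton: C7 and C4 from propene, N2 and C5 from the carbodiimide. The product contains a four-membered ring of three carbons and one nitrogen. C4 is now a ring methylene, C7 a ring methine bearing the methyl group, N2 a ring nitrogen with its hydrogen, and C5 a ring carbon bearing the unlabelled nitrogen as an exocyclic imine. Geometries from B3LYP-D3(BJ)/def2-SVP; on them electronic energies in the gas phase, barriers from the separated molecules. +5.1 kcal/mol: by so much this step's barrier moves from B3LYP-D3(BJ)/def2-SVP, 38.0 kcal/mol, to ωB97M-V/def2-TZVP, 43.1 kcal/mol. Among the 85 steps of its class computed alike the median move is +2.7 kcal/mol; between +1.2 kcal/mol and +4.6 kcal/mol lie eight of ten: this step lies over the upper end of that span. Take the barrier at B3LYP-D3(BJ)/def2-SVP of a next step computed alike and add the median of its class; the barrier at ωB97M-V/def2-TZVP should lie within 1.9 kcal/mol of that: eight of ten or more of the counted steps lay inside. Left as it stands, this step's 38.0 kcal/mol at B3LYP-D3(BJ)/def2-SVP lies 5.1 kcal/mol from its barrier at ωB97M-V/def2-TZVP; the sum with the median, 40.7 kcal/mol, is 2.4 kcal/mol off, outside the allowance. This step is itself among the 85 steps counted.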